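What has to happen to the bonds in `c1ccc([S@:4]([S:7][CH3:5])=[O:1])nc1>>[CH2:5]=[S:7].c1ccc([S:4][OH:1])nc1`?

One bond has to be made, H5-O1, and two have to be broken, H5-C5 and S7-S4. As drawn, from left to right, this step is a syn elimination of a thiosulfinate over five centres, giving a thiocarbonyl compound and a sulfenic acid. On the left stands one molecule, `[CH3:5][S:7][S@:4](=[O:1])c1ccccn1`. Its S4 is a stereocentre as drawn and carries three groups: a pyridine ring, joined through the ring carbon next to the nitrogen; the oxygen O1, drawn with a double bond; and S7. S7 in turn carries C5, a methyl carbon with three hydrogens, and H5 is one of these. On the right stand two molecules. The first, `[CH2:5]=[S:7]`, is thioformaldehyde, made of C5, its two remaining hydrogens and S7. The second, `[OH:1][S:4]c1ccccn1`, is the sulfenic acid, in which S4 holds the pyridine ring and O1, and O1 holds the former H5. C5-S7, drawn single on the left, rises to a double bond. S4-O1 drops to a single bond. At the transition state the reacting atoms C5, S7, S4, O1 and H5 form a ring of five atoms.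

Reaction energies are differences between the separate, relaxed molecules of the two sides; one set of geometries, optimised at B3LYP-D3(BJ)/def2-SVP, serves both levels; the comparison is of electronic energies in the gas phase. From M06-2X/def2-TZVP to ωB97M-V/def2-TZVP this step's reaction energy goes from 21.3 kcal/mol to 23.0 kcal/mol: a shift of +1.7 kcal/mol. Among the 83 steps counted for this class, the same change of level shifts the reaction energy by +1.5 kcal/mol in the median, by +0.9 kcal/mol to +2.0 kcal/mol in eight of ten; this step is among those counted and lies inside that span. On a further step of the class, add 1.5 kcal/mol to its reaction energy at M06-2X/def2-TZVP to estimate the one at ωB97M-V/def2-TZVP, usually to within 0.6 kcal/mol, that span's farthest reach from its median; the margin tells how well the one level can stand in for the other in this class, not how accurate either is. For this step the rule yields 21.3 kcal/mol plus 1.5 kcal/mol, that is 22.8 kcal/mol, against 23.0 kcal/mol at ωB97M-V/def2-TZVP, 0.2 kcal/mol away, inside the margin.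

How often such an estimate holds was counted on some computed cases of the class; for further cases it may hold less often.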